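`O=[C:4]=[C:8](F)F.FC(F)(F)[C:7]#[CH:9]>>O=[C:4]1[C:8](F)(F)[CH:9]=[C:7]1C(F)(F)F`

`O=[C:4]=[C:8](F)F.CO[C:7]#[CH:9]>>CO[C:7]1=[CH:9][C:8](F)(F)[C:4]1=O`

One class holds both reactions shown: taken from left to right as drawn, either one is a [2+2] cycloaddition of a ketene with an alkyne to a cyclobutenone.

Same in both: the ketene on the left-hand side, with C4 carrying the oxygen and C8 carrying two fluorines. Its partner on the left-hand side is an alkyne, with the triple bond between C7 and C9, and a hydrogen on C9. Each right-hand side is one molecule, a four-membered ring with a carbonyl group and a ring double bond. Reading round the ring: C4, C8, C9, C7.

Bond changes, told once for both members: C8-C9 forms and C4-C7 forms, and these two new bonds close the ring. C4-C8 drops to a single bond. C7-C9 is a triple bond on the left-hand side and a double bond on the right-hand side. No bond is broken outright.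

The one changed group is the substituent on C7. The trifluoromethyl member has a trifluoromethyl group there, bound through its carbon; the methoxy member has a methoxy group, bound through its oxygen. On the left-hand side the group stands on the alkyne carbon C7, on the right-hand side on the ring carbon C7: on each side, directly on an atom whose bonds change. In the ring, C7 links it to C4 and C9, and C8 lies across the ring from it.

The four reaction energies are electronic energies, computed at B3LYP-D3(BJ)/def2-SVP; the same structures, those optimised in the gas phase, are used in both media; a reaction energy is, for both members, the difference between the separate, relaxed molecules of the two sides, left-hand side subtracted from right-hand side; reaction energies are ranked with their signs, the more negative being the lower, and not ranked at 1.0 kcal/mol or less apart. For the reaction energy in the gas phase the calculation returns -73.6 kcal/mol for the trifluoromethyl member and -84.2 kcal/mol for the methoxy member; the methoxy member's reaction energy is the lower of the two, by 10.6 kcal/mol. In a conductor-like polarizable continuum model of toluene, -74.3 kcal/mol is computed as the reaction energy of the trifluoromethyl member, -84.4 kcal/mol as that of the methoxy member; the methoxy member's reaction energy is the lower of the two, by 10.1 kcal/mol. The difference, the methoxy member's reaction energy less the trifluoromethyl member's, is itself a reaction energy: that of a formal exchange, the methoxy member's reaction run forwards and the trifluoromethyl member's run backwards. The step from the gas phase to the conductor-like model of toluene changes the reaction energy of the trifluoromethyl member by -0.7 kcal/mol and that of the methoxy member by -0.2 kcal/mol: the difference goes from -10.6 kcal/mol to -10.1 kcal/mol, a change of 0.5 kcal/mol. For 83 counted pairs from 74 reactions of the class, signs aside, the median is 0.5 kcal/mol for a reaction energy's shift and 0.4 kcal/mol for a difference's change, and 0.9 kcal/mol bounds the change in eight pairs out of ten; a lower member is named in the gas phase in 77 pairs; in the conductor-like model of toluene that member stays lower in 73, gives way in none, and the call is too close in 4; the pairs counted for the class include this pair. If a further pair from the class is to be judged, carry the difference in the gas phase over unchanged; eight times out of ten the difference in the conductor-like model of toluene lies within 0.9 kcal/mol of that; the lower member stays the lower in 73 of 77 pairs that can be ranked; a difference changes by 0.4 kcal/mol in the median, a reaction energy on its own shifts by 0.5 kcal/mol: more, though not twice as much; the 0.9 kcal/mol reflects how the differences scatter, not how accurate the continuum model is. The rule, applied to this pair, misses by 0.5 kcal/mol, within the 0.9 kcal/mol allowed; the methoxy member stays the lower member, in the gas phase and in the conductor-like model of toluene.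

How often such an estimate holds was counted on some computed cases of the class; for further cases it may hold less often.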